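In `c1ccc([C:1](=[O:3])[N-:6][N+:4]#[C:7]c2ccccn2)cc1>>c1ccc(-[c:1]2[o:3][c:7](-c3ccccn3)[n:4][n:6]2)cc1`, C1 is a carbonyl carbon: it bears a phenyl group, a double bond to O3 and a single bond to N6. N6 carries a formal negative charge and is joined to N4, which carries a formal positive charge. N4 is bound to C7 by a triple bond, and C7 bears a pyridine ring, attached through the ring carbon next to the pyridine nitrogen. Neither the phenyl group nor the pyridine ring carries a further substituent. The reactant is an open chain across these five atoms, running from O3 through C1, N6 and N4 to C7, with three atoms between O3 and C7. In the reactant, O3 has one neighbour, C1, and C7 has two, N4 and the pyridine carbon. The reaction takes place within this one molecule. C7-O3 forms between the two ends of the chain, and no bond is drawn as broken. C1-O3 drops to a single bond, N6-C1 rises to a double bond, and C7-N4 drops from a triple bond to a double bond. The product is a neutral molecule with a new five-membered ring that holds one oxygen and two adjacent nitrogens. O3 now has two neighbours, C7 has three, and N4 and N6 carry no formal charge.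

This reaction's class has a card (the numbers of one class's reactions, counted together), which rests on 36 reactions of our own computing; each is, as drawn, a ring closure of an N-acyl nitrile imine to a 1,3,4-oxadiazole; all of them start from a nitrile imine with a carbon-bound group on the nitrile carbon and an acyl, methoxycarbonyl, dimethylcarbamoyl or (methylthio)carbonyl group on the end nitrogen. A barrier counts from the minimum at the reactant end of the path; all energies are electronic, at ωB97M-V/def2-TZVP//B3LYP-D3(BJ)/def2-SVP in the gas phase. The card's median barrier is 5.1 kcal/mol, and eight of ten of its barriers lie between 4.8 kcal/mol and 5.7 kcal/mol. How far the median of the others carries as an estimate, the members show: left out in turn and given it, they are missed by 0.4 kcal/mol on the mean; for 100% of them it lies within two kcal/mol. The estimate for this reaction is 5.1 kcal/mol: the median of the members beside it. The calculation on this reaction itself puts the barrier at 5.3 kcal/mol. This reaction's barrier falls inside the span of eight of ten of the card's barriers. At 0.2 kcal/mol too low, the estimate's miss is smaller than the card's mean error of 0.4 kcal/mol. At the saddle point, C7-O3: between 2.28 Å and 2.31 Å in eight of ten of the card's reactions, 2.30 Å by the card's estimate, 2.28 Å in the calculation.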